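The question is how high the barrier of the step `O=C[C:1]1=[CH:2][C:3](=O)[C@H:4]1F>>O=C/[C:1]([CH:2]=[C:3]=O)=[CH:4]/F` lies, how long the breaking bond C3-C4 is at the transition state, and where that transition state stands on the path. The forecaster reasoned that the two groups on C4 would have to choose between turning inward and turning outward. As drawn, from left to right, this step is an electrocyclic ring opening of a cyclobutenone to a vinylketene. The reactant is drawn with a four-membered ring that bears a ring carbonyl group, a formyl group and a fluorine on its saturated carbon. C3 is the carbonyl carbon of the ring, C4 bears the fluorine and C1 bears the formyl group. Across the step C3-C4 breaks, C2-C1 drops to a single bond, and both C3-C2 and C1-C4 rise to double bonds.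

The forecaster inferred that fluorine would go inward and hydrogen outward, since the product would have fluorine on the same side of the new double bond as C2. It reasoned that the fluorine lone pairs would resist being pushed into the electron density of the breaking bond. It judged that hydrogen would take the inward slot much more willingly. The forecaster concluded that this path would carry a penalty beyond the plain cost of opening the ring. The formyl group on C1 was thought to stabilise the delocalised transition state somewhat, but the forecaster argued that this help could not cancel the penalty. The barrier should therefore lie clearly above that of the plain ring opening. The forecaster pictured a transition state roughly midway along the path. It expected C3-C4 to be clearly stretched at that point, and it assumed that the new pi bonds would be only partly formed.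

In the calculation the path has a single stage, with a single imaginary frequency of 695i cm-1 at its saddle point. The reactant minimum has a C3-C4 distance of 1.57 Å at the reactant end of the path. The optimised saddle point has a C3-C4 distance of 2.09 Å at the transition state, and the forecast of 2.10 Å for C3-C4 is 0.01 Å longer than the calculated value and counts as a hit.

How far have the bonds come there? By bond order is meant the Wiberg bond order in the IAO basis, by charge the IAO charge, at B3LYP-D3(BJ)/def2-SVP. The saddle point shows C3-C4 with a bond order of 0.42 at the transition state. C3-C4 has made 56% of its change in bond order. Beside it the structure holds C3-C2 with a bond order of 1.32, C1-C4 with a bond order of 1.26 and C2-C1 with a bond order of 1.38. As to the place of the saddle point on the path, the blind forecast that the transition state would be central holds: the transition state is central.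

At the carbonyl end of the breaking bond the calculation assigns a charge of 0.36 e on C3 at the reactant end of the path and a charge of 0.39 e on C3 at the transition state. The fluorine-bearing end has a charge of 0.13 e on C4 at the reactant end of the path and a charge of 0.09 e on C4 at the transition state.

What remains is the energy of the step. What follows is free energy (harmonic, 1 M) at M06-2X/def2-TZVP on geometries from B3LYP-D3(BJ)/def2-SVP in the gas phase wherever nothing else is named, with each barrier counted from the minimum at the reactant end of the path. For the overall step the calculation finds a reaction energy in free energy (harmonic, 1 M) between the minima at the two ends of the path at M06-2X/def2-TZVP//B3LYP-D3(BJ)/def2-SVP in the gas phase that comes to -11.6 kcal/mol. The climb comes out as a 33.2 kcal/mol barrier in free energy (harmonic, 1 M) above the minimum at the reactant end of the path at M06-2X/def2-TZVP//B3LYP-D3(BJ)/def2-SVP in the gas phase. The blind forecast of 34.0 kcal/mol for the barrier in free energy (harmonic, 1 M) above the minimum at the reactant end of the path at M06-2X/def2-TZVP//B3LYP-D3(BJ)/def2-SVP in the gas phase lies 0.8 kcal/mol over the calculated value and counts as a hit.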